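`O=[N+]([O-])c1ccc(/[CH:3]=[CH:5]/[CH2:2][B:8]2OCCO2)cc1`

Two bonds have to be dealt with here: B8-C3 forms and B8-C2 breaks. The step as drawn is `O=[N+]([O-])c1ccc(/[CH:3]=[CH:5]/[CH2:2][B:8]2OCCO2)cc1>>O=[N+]([O-])c1ccc([C@@H:3]([CH:5]=[CH2:2])[B:8]2OCCO2)cc1`. Read it atom by atom. On the left, B8 is attached to the methylene carbon C2, and C2 is attached to C5. C5 and C3 share the double bond of the chain, and C3 carries a benzene ring with a nitro group para to the chain. B8 also carries two oxygens, which are tied to each other by a two-carbon bridge, so they and B8 sit in one ring.

On the right, B8 sits on C3, which now holds the benzene ring, one hydrogen and C5, while C5 and C2 make up a vinyl group at the end of the chain. C3 there bears four different groups, and the drawing marks it as a stereocentre. So the boron group has gone from one end of the three-carbon chain to the other. C2-C5 rises to a double bond and C5-C3 drops to a single bond. Both sides hold the same atoms, so this is one molecule rearranging; the oxygen ring, the nitro group and the benzene ring stay as drawn.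

As drawn, from left to right, this step is a 1,3-borotropic shift of an allylboron compound.

Two things are worth a chemist's time: the height of the barrier and the place of the transition state. Unless something else is named, an energy here is an electronic energy at B3LYP-D3(BJ)/def2-SVP in the gas phase, and a barrier is counted from the minimum at the reactant end of the path. The bond orders are of Wiberg's kind, in the IAO basis. Along the path the bonds change in one stage.

Take B8 with its two carbons, C3 and C2: in the calculation, at 3% of the stretch of the path in which the bonds change the electronic energy at B3LYP-D3(BJ)/def2-SVP in the gas phase is 17.6 kcal/mol above the minimum at the reactant end of the path, with B8-C3 at 2.51 Å (bond order 0.08), B8-C2 at 1.58 Å (0.90).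

For the exchange of B8-C2 for B8-C3, where does the transition state lie? The transition state comes at 51% of the stretch of the path in which the bonds change. Judged by how far the bond changes have come, the transition state is central.

Back at B8, C3 and C2, at 51% of the stretch of the path in which the bonds change the electronic energy at B3LYP-D3(BJ)/def2-SVP in the gas phase is 41.6 kcal/mol above the minimum at the reactant end of the path, with B8-C3 at 1.85 Å (bond order 0.47), B8-C2 at 1.93 Å (0.42).

The point at 51% of that stretch is not the path's end: its energy stands 35.2 kcal/mol above the minimum at the product end of the path. The step comes with a 6.4 kcal/mol reaction energy in electronic energy between the minima at the two ends of the path at B3LYP-D3(BJ)/def2-SVP in the gas phase.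

How high is the barrier for this shift? The calculation arrives at a barrier in electronic energy above the minimum at the reactant end of the path at B3LYP-D3(BJ)/def2-SVP in the gas phase that comes to 41.6 kcal/mol. Beside it stands a barrier in electronic energy above the minimum at the reactant end of the path at ωB97M-V/def2-TZVP//B3LYP-D3(BJ)/def2-SVP in the gas phase that comes to 40.4 kcal/mol.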